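`FC(F)(F)[C:4]#[CH:2].C[B:7](C)[Cl:3]`

Read from the structures as drawn, the trifluoromethyl group sits on C4 of the terminal alkyne `FC(F)(F)[C:4]#[CH:2]`, and C2 next to it bears the alkyne's one hydrogen. The other molecule, the chloroborane `C[B:7](C)[Cl:3]`, has two methyl groups and the chlorine Cl3 on the boron B7. Written out, the step is `FC(F)(F)[C:4]#[CH:2].C[B:7](C)[Cl:3]>>C[B:7](C)/[C:4](C(F)(F)F)=[CH:2]\[Cl:3]`. The step drawn here, read from left to right, is a haloboration of an alkyne, boron and the halogen adding to one side over four centres. Two molecules stand on the left and one on the right, the alkenylborane `C[B:7](C)/[C:4](C(F)(F)F)=[CH:2]\[Cl:3]`. The four atoms at which bonds form or break are C4, C2, B7 and Cl3. On the product side one bond is gone, B7-Cl3, which breaks, and two are new. C4-B7 forms at the carbon that carries the trifluoromethyl group, and C2-Cl3 forms at the carbon that carries the hydrogen. The carbon-carbon bond between C4 and C2, drawn triple in the alkyne, is drawn double in the product. Across that double bond B7 and Cl3 are drawn cis, and the trifluoromethyl group stands cis to the hydrogen on C2. C4 and C2 each have two neighbouring atoms in the alkyne and three in the product. The level is B3LYP-D3(BJ)/def2-SVP in the gas phase, for geometries and harmonic frequencies too; each reaction energy is the difference between the separate, relaxed molecules of the two sides: what the product side has, less what the reactant side has; in this class two molecules become one. The correction of this step is +2.8 kcal/mol: its reaction energy is -22.7 kcal/mol in electronic energy and -19.9 kcal/mol with zero-point energy. The correction is a change in zero-point energy, the energy that every vibration keeps even at absolute zero: one molecule made from two has more vibrations than the two had together. Over 22,029 computed steps of every class in which two molecules become one (up to 28 non-hydrogen atoms), the corrections have their median at +4.5 kcal/mol; +3.4 kcal/mol to +5.6 kcal/mol holds four in five; so a step of no known class is estimated by its electronic reaction energy plus 4.5 kcal/mol, with 1.1 kcal/mol as the margin. That count is mostly of cycloadditions, though, and a whole class of any kind can lie outside its margin. Set apart as this class, 62 counted steps show a median correction of +2.7 kcal/mol, with +2.4 kcal/mol to +3.1 kcal/mol for four in five; the step told here stands inside that range. The finer rule puts the reaction energy with zero-point energy of a further step of the class at its electronic reaction energy plus 2.7 kcal/mol, margin 0.4 kcal/mol, as far as that range reaches from the median; such a margin covers the correction alone and says nothing of how accurate either reaction energy is. The coarser rule, worked on this step, gives -18.2 kcal/mol where the calculation has -19.9 kcal/mol: 1.7 kcal/mol apart, outside the coarser rule's margin of 1.1 kcal/mol. The class's rule, worked likewise: -22.7 kcal/mol plus 2.7 kcal/mol gives -20.0 kcal/mol, 0.1 kcal/mol from the computed -19.9 kcal/mol, inside the class's margin of 0.4 kcal/mol; of the two the class's rule lands nearer.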